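The forecaster could see the drawn structures, the list of bonds that change, the level and the medium; no number of the calculation lay before it. The reactant is `CC(=O)OC=O`, labelled `O=[CH:6][O:2][C:4](=O)[CH3:1]`, and the products are `[CH3:1][CH:6]=O` and `O=[C:4]=[O:2]`. In the reactant the methyl carbon C1 is bonded to the acetyl carbon C4, and the oxygen O2 bridges C4 and the formyl carbon C6. In the products C1 is bonded to C6, and O2 belongs to the carbon dioxide molecule alone. Between these pictures C1-C6 forms, C1-C4 breaks and C6-O2 breaks. The four reacting atoms make up a ring of four at the transition state.

The forecaster reasoned that a methyl group is a poor migrating group, having neither a lone pair nor a pi system to support a bridged arrangement. It thought that the bridging carbon would therefore be kept in place by two weak partial bonds at once. The forecaster argued that the four-membered arrangement would impose unfavourable angles at C1 and at C6. It reasoned that the driving force of the products would do little for the barrier, since bond breaking would come before the new carbon-carbon bond gained strength. From this the forecaster expected a barrier of the kind it associated with thermal alkyl shifts that expel a small stable molecule. For the geometry, the forecaster pictured C1 lying between C4 and C6, with both partial bonds expected to be stretched beyond a normal carbon-carbon bond. It expected C1-C6 to be the longer of the two, since it thought the leaving bond would be further along than the forming one. The forecaster judged breaking and forming to be roughly balanced, so it expected a central transition state.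

The geometry comes before the energies. At the saddle point the calculation gives 2.01 Å for C1-C6 and 1.96 Å for C1-C4 and 1.81 Å for C6-O2 at the transition state. How far each bond has changed requires a definition: by bond order is meant the Wiberg bond order in the IAO basis, by charge the IAO charge, at B3LYP-D3(BJ)/def2-SVP on the data set's geometries. On the forming bond, C1-C6 stands at 39% of its change in bond order at the transition state; on the two breaking bonds, C1-C4 stands at 57% of its change in bond order, and C6-O2 stands at 63% of its change in bond order. One pair of bonds can be compared: C6-O2 is further along than C1-C6 at the transition state. Over the three, on average the three forming and breaking bonds stand at 53% of their change in bond order at the transition state, and the calculation gives a synchronicity of 0.87 at the transition state. The bond C4-O2, which belongs to the carbon dioxide product, is described by a bond order of 1.44 for C4-O2 at the transition state.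

A convention is needed for the energies: unless something else is named, an energy here is an electronic energy at B3LYP-D3/TZVP in the gas phase, and a barrier is counted from the reactant as the data set optimised it on its own. The saddle point and the energies, at B3LYP-D3/TZVP, come from the RGD1 data set, which assigned the saddle point to this reaction with a trained classifier and reports no path followed from it at a DFT level; ours, on the data set's geometries, are the bond orders and charges, at B3LYP-D3(BJ)/def2-SVP. For the forward direction the calculation gives a 67.9 kcal/mol barrier in electronic energy at B3LYP-D3/TZVP in the gas phase (above the reactant as the data set optimised it on its own). For the step as a whole it gives a reaction energy of -9.4 kcal/mol in electronic energy at B3LYP-D3/TZVP in the gas phase (between the molecules of the two sides, each as the data set optimised it on its own). The back reaction faces a 77.3 kcal/mol reverse barrier in electronic energy at B3LYP-D3/TZVP in the gas phase (above the separate products, each as the data set optimised it on its own).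

The verdicts can now be taken item by item. On the barrier: the blind forecast of 70.0 kcal/mol for the barrier in electronic energy at B3LYP-D3/TZVP in the gas phase (above the reactant as the data set optimised it on its own) lies 2.1 kcal/mol over the calculated value. On the forming bond: the blind forecast of 2.20 Å for C1-C6 at the transition state is 0.19 Å longer than the calculated value. On the breaking carbon-carbon bond: the forecast of 2.10 Å for C1-C4 is 0.14 Å longer than the calculated value and counts as a hit. On the character of the saddle point: the blind forecast that the transition state would be central holds: the saddle point is central.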